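In `CC(C)[C:4]#[N+:1][O-:8].C/[CH:9]=[N:7]/C>>CC(C)[C:4]1=[N:1][O:8][C@H:9](C)[N:7]1C`, C4 carries an isopropyl group and is triply bonded to N1, which bears a formal positive charge and holds O8, which bears a formal negative charge. In the other molecule, C9 carries a methyl group and a hydrogen, N7 carries a methyl group, and a double bond joins the two.

The step drawn here, read from left to right, is a 1,3-dipolar cycloaddition of a nitrile oxide to an imine.

C4-N7 and O8-C9 are the two new bonds, C4-N1 drops to a double bond, and N7-C9 drops to a single bond. C4, N1, O8, C9 and N7 make up a ring of five atoms in the product, where the isopropyl group stays on C4 and the methyl groups stay on C9 and N7.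

One saddle point lies between these two ends. What number belongs to it? And how does that number move from one kind of energy to the next?

The setting, unless another is named: electronic energy, ωB97M-V/def2-TZVP//B3LYP-D3(BJ)/def2-SVP, the gas phase, with a barrier measured from the separated molecules. The climb to the saddle point comes out as a 10.0 kcal/mol barrier in electronic energy above the separated molecules at ωB97M-V/def2-TZVP//B3LYP-D3(BJ)/def2-SVP in the gas phase.

What do the zero-point vibrations do to this? The calculation finds a 10.9 kcal/mol barrier in electronic energy with zero-point energy above the separated molecules at ωB97M-V/def2-TZVP//B3LYP-D3(BJ)/def2-SVP in the gas phase. Going from electronic energy to electronic energy with zero-point energy at B3LYP-D3(BJ)/def2-SVP in the gas phase moves the barrier, counted from the separated molecules, by 0.9 kcal/mol: the two values count as about the same.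

And the enthalpy? The enthalpy of activation is the difference in heat content between the saddle point and the separated molecules at constant pressure. For this step the computed value is a 10.4 kcal/mol barrier in enthalpy above the separated molecules at ωB97M-V/def2-TZVP//B3LYP-D3(BJ)/def2-SVP in the gas phase. Going from electronic energy to enthalpy at B3LYP-D3(BJ)/def2-SVP in the gas phase moves the barrier, counted from the separated molecules, by 0.4 kcal/mol: the two values count as about the same.

How does free energy place the same saddle point? With harmonic vibrations, the step shows a 23.2 kcal/mol barrier in free energy (harmonic, 1 atm) above the separated molecules at ωB97M-V/def2-TZVP//B3LYP-D3(BJ)/def2-SVP in the gas phase. Going from electronic energy to free energy (harmonic, 1 atm) at B3LYP-D3(BJ)/def2-SVP in the gas phase raises the barrier, counted from the separated molecules, by 13.2 kcal/mol.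

Does the treatment of the low modes move that value? With the low modes after Grimme, the step shows a 23.7 kcal/mol barrier in free energy (low modes after Grimme, 1 atm) above the separated molecules at ωB97M-V/def2-TZVP//B3LYP-D3(BJ)/def2-SVP in the gas phase.

What remains is the standard state. Which values belong to the molar standard state? Harmonic modes yield a 21.3 kcal/mol barrier in free energy (harmonic, 1 M) above the separated molecules at ωB97M-V/def2-TZVP//B3LYP-D3(BJ)/def2-SVP in the gas phase. The low modes after Grimme yield a 21.8 kcal/mol barrier in free energy (low modes after Grimme, 1 M) above the separated molecules at ωB97M-V/def2-TZVP//B3LYP-D3(BJ)/def2-SVP in the gas phase.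

Where does the step lead once the ring has closed? The step has a reaction energy of -39.8 kcal/mol in electronic energy between the minima at the two ends of the path at ωB97M-V/def2-TZVP//B3LYP-D3(BJ)/def2-SVP in the gas phase. It also has a reaction energy of -32.7 kcal/mol in electronic energy between the minima at the two ends of the path at B3LYP-D3(BJ)/def2-SVP in the gas phase.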